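`COC(=O)C[CH2:9][C:1](=O)[CH:2]=[N+:3]=[N-:6]>>COC(=O)C[CH2:9][CH:2]=[C:1]=O.[N:3]#[N:6]`

`O=[C:1]([CH:2]=[N+:3]=[N-:6])[CH2:9]C1OCCO1>>[N:6]#[N:3].O=[C:1]=[CH:2][CH2:9]C1OCCO1`

One class holds both reactions shown: taken from left to right as drawn, either one is a Wolff rearrangement.

Both reactions share one reacting core, in which the carbonyl carbon C1 is bonded to the diazo carbon C2 and to the methylene carbon C9. The left-hand side of each reaction holds one molecule, a diazoketone. The right-hand side holds two, a ketene and dinitrogen, the latter made of N3 and N6. In both members the right-hand side has a new bond, C9-C2, while C9-C1 breaks and C2-N3 breaks. C1-C2 rises to a double bond, and N3-N6, drawn double on the left-hand side, is a triple bond on the right-hand side. One group is changed from one reaction to the other. In the (methoxycarbonyl)methyl member, C9 carries a methylene carbon that bears the methyl ester group. In the 1,3-dioxolan-2-yl member, C9 carries the ring carbon that stands between the two oxygen atoms of the dioxolane ring. On both sides of each reaction this group stands directly on C9, itself an atom whose bonds change. Its neighbour on C9 is C1 on the left-hand side and C2 on the right-hand side.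

The structures of reactants and products were optimised once, in the gas phase, and both media use them; both reaction energies are defined alike: the difference between the separate, relaxed molecules of the two sides, with the left-hand side subtracted; two reaction energies within 1.0 kcal/mol of each other are too close to call; otherwise the more negative one is named as the lower; only the medium changes; the reaction energies stay electronic and at B3LYP-D3(BJ)/def2-SVP.

The (methoxycarbonyl)methyl member's reaction energy in the gas phase amounts to -20.7 kcal/mol, the 1,3-dioxolan-2-yl member's to -23.7 kcal/mol; the two differ by 3.0 kcal/mol, with the 1,3-dioxolan-2-yl member the lower.

In a conductor-like polarizable continuum model of toluene the (methoxycarbonyl)methyl member shows a reaction energy of -19.0 kcal/mol, the 1,3-dioxolan-2-yl member one of -22.1 kcal/mol; the two differ by 3.1 kcal/mol, with the 1,3-dioxolan-2-yl member the lower.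

On paper, the 1,3-dioxolan-2-yl member's reaction forwards and the (methoxycarbonyl)methyl member's backwards add up to an exchange, whose energy is the 1,3-dioxolan-2-yl member's reaction energy less the (methoxycarbonyl)methyl member's.

The step from the gas phase to the conductor-like model of toluene changes the reaction energy of the (methoxycarbonyl)methyl member by +1.7 kcal/mol and that of the 1,3-dioxolan-2-yl member by +1.6 kcal/mol; the difference was -3.0 kcal/mol and becomes -3.1 kcal/mol: a change of 0.1 kcal/mol.

Within the class (135 counted pairs from 108 reactions), a pair's difference changes by a median of 0.3 kcal/mol, against 1.4 kcal/mol for a reaction energy alone, both as sizes; in eight pairs out of ten the change is 0.6 kcal/mol or less; for the 63 pairs that can be ranked in the gas phase, the ranking in the conductor-like model of toluene is the same in 58, reversed in none and too close to call in 5; the pairs counted for the class include this pair.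

Given a further pair from this class, estimate the difference in the conductor-like model of toluene by the one in the gas phase; eight times out of ten the two lie within 0.6 kcal/mol; of the 63 ranked pairs the ranking survives in 58; for a single reaction energy the median shift is 1.4 kcal/mol: at least twice a difference's 0.3 kcal/mol; the counts compare one setting with the other and give no verdict on the continuum model.

This pair: a change of 0.1 kcal/mol in the difference, within the 0.6 kcal/mol that covers eight pairs in ten; and the 1,3-dioxolan-2-yl member keeps the lower reaction energy from the gas phase to the conductor-like model of toluene.

How often such an estimate holds was counted on some computed cases of the class; for further cases it may hold less often.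

With the geometries unchanged, a better level, ωB97M-V/def2-TZVP, gives gas-phase reaction energies of -31.6 kcal/mol for the (methoxycarbonyl)methyl member and -35.3 kcal/mol for the 1,3-dioxolan-2-yl member.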